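A forecaster handed this case could see the structures, the bonds that change, the level, the medium and the questions put. What lay out of view was every number of the calculation: no energy, no length, no bond order.

The step is drawn as `CO[C:8](=[CH2:5])[O:4][CH2:3][C:1]#[C:9]C(C)(C)C>>CO[C:8]([CH2:5][C:9](C(C)(C)C)=[C:1]=[CH2:3])=[O:4]`.

The step drawn here, read from left to right, is a propargyl Claisen-type [3,3]-sigmatropic rearrangement to an allene.

Reading the reactant along its chain, C8 carries a methoxy group and is doubly bonded to the methylene end C5. O4 links C8 to the methylene carbon C3, and C3 is attached to the alkyne C1-C9, with the tert-butyl group on C9. The new bond C5-C9 forms and O4-C3 breaks. In the drawn product C8 is a carbonyl carbon bonded to O4, C5 is a methylene group between C8 and C9, and C9, C1 and C3 make up the allene.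

The forecaster pictured a cyclic transition state. The forecaster reasoned that the methoxy oxygen on C8 would ease the barrier because its lone pair should support positive character developing at C8. The forecaster thought that the forming carbonyl would give a strong pull. It argued that a propargyl partner should cost more than an allyl one because the linear alkyne would have to bend at C9 and C1 to reach C5. It judged that the tert-butyl group on C9 would add some cost and would also help the emerging allene terminus. The forecaster concluded that the barrier would sit somewhat above that of the allyl analogue. It expected the forming carbon-carbon bond to be still long at the transition state and the carbon-oxygen bond to be stretched well past its normal length. It reasoned that the carbonyl would be developing already and that the ring would be only loosely closed. The forecaster concluded that the transition state would be central, resembling neither end clearly.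

Now the calculation. The setting, unless another is named: electronic energy, ωB97M-V/def2-TZVP//B3LYP-D3(BJ)/def2-SVP, the gas phase, with a barrier measured from the minimum at the reactant end of the path. The climb to the saddle point comes out as a 22.5 kcal/mol barrier above the minimum at the reactant end of the path, in electronic energy at ωB97M-V/def2-TZVP//B3LYP-D3(BJ)/def2-SVP in the gas phase. The blind forecast of 28.0 kcal/mol for the barrier in electronic energy above the minimum at the reactant end of the path at ωB97M-V/def2-TZVP//B3LYP-D3(BJ)/def2-SVP in the gas phase lies 5.5 kcal/mol over the calculated value. The path runs in one stage, with a reaction energy of -39.3 kcal/mol between the minima at the two ends of the path, in electronic energy at ωB97M-V/def2-TZVP//B3LYP-D3(BJ)/def2-SVP in the gas phase.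

The geometry comes next. The path closes with C5-C9 at 1.53 Å at the product end of the path, and the saddle point has C5-C9 at 2.32 Å at the transition state. The forecast of 2.20 Å for C5-C9 is 0.12 Å shorter than the calculated value and counts as a hit. On the breaking side, the path opens with O4-C3 at 1.44 Å at the reactant end of the path, and the optimised saddle point has O4-C3 at 1.75 Å at the transition state. The forecast of 1.90 Å for O4-C3 is 0.15 Å longer than the calculated value and counts as a hit.

The motion across the saddle point carries a single imaginary frequency of 495i cm-1. C5-C9 makes up 39% of the stretching of the two forming and breaking bonds in the imaginary mode, and O4-C3 makes up 61% of the stretching of the two forming and breaking bonds in the imaginary mode.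

What of the electrons in the ring? By bond order is meant the Wiberg bond order in the IAO basis, by charge the IAO charge, at B3LYP-D3(BJ)/def2-SVP. On O4 the charge goes from -0.36 e on O4 at the reactant end of the path to -0.42 e on O4 at the transition state. The saddle point carries C5-C9 with a bond order of 0.28 and O4-C3 with a bond order of 0.56. Elsewhere in the ring stand C8-O4 with a bond order of 1.28 and C3-C1 with a bond order of 1.32. Beside them stand C5-C8 with a bond order of 1.47 and C1-C9 with a bond order of 2.42.

How far have the bonds come? C5-C9 has made 29% of its change in bond order, and O4-C3 has made 39% of its change in bond order. The two forming and breaking bonds have made 34% of their change in bond order on average. The blind forecast that the transition state would be central does not hold: the saddle point is early.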